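The alkyne `C[C:1]#[C:9]c1ccc(F)cc1` carries a methyl group on C1 and a fluorophenyl ring on C9. Its partner `[CH2:5]=[N+:3]=[N-:8]` has a methylene end, C5, and a terminal nitrogen, N8, with N3 between them. The step is drawn as `[CH2:5]=[N+:3]=[N-:8].C[C:1]#[C:9]c1ccc(F)cc1>>C[C:1]1=[C:9](c2ccc(F)cc2)[CH2:5][N:3]=[N:8]1`.

As drawn, from left to right, this step is a 1,3-dipolar cycloaddition of a diazo compound to an alkyne.

Which bonds change? C5-C9 and N8-C1 are the two bonds that form, C5-N3 drops to a single bond, and the C9-C1 triple bond becomes a double bond. The product holds a ring of five atoms.

How high should the climb be? The forecaster reasoned that the diazo compound is a reactive partner but that the alkyne is unactivated. It expected a barrier clearly above that of an electron-poor alkyne. It reasoned that substitution at both alkyne carbons would push the barrier further up, and that loss of conjugation between the ring and the triple bond would do the same.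

How much energy should come free? The forecaster argued that turning pi bonds into two sigma bonds would release much energy, and that the high-energy diazo compound would add to the release. It expected the saturated carbon of the product to offset part of this.

What does the calculation give for the climb? The level is ωB97M-V/def2-TZVP//B3LYP-D3(BJ)/def2-SVP in the gas phase, the energies are given in electronic energy and a barrier is counted from the separated molecules, unless something else is named. The calculation finds a 19.3 kcal/mol barrier above the separated molecules, in electronic energy at ωB97M-V/def2-TZVP//B3LYP-D3(BJ)/def2-SVP in the gas phase. The blind forecast of 19.0 kcal/mol for the barrier in electronic energy above the separated molecules at ωB97M-V/def2-TZVP//B3LYP-D3(BJ)/def2-SVP in the gas phase was 0.3 kcal/mol too low, which counts as a hit.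

Does that figure stay put when the kind of energy changes? Zero-point energy brings a 20.8 kcal/mol barrier above the separated molecules, in electronic energy with zero-point energy at ωB97M-V/def2-TZVP//B3LYP-D3(BJ)/def2-SVP in the gas phase. The enthalpy of activation is the difference in enthalpy between the saddle point and the separated molecules. The corresponding value is a 20.0 kcal/mol barrier above the separated molecules, in enthalpy at ωB97M-V/def2-TZVP//B3LYP-D3(BJ)/def2-SVP in the gas phase. Free energy brings a 32.7 kcal/mol barrier above the separated molecules, in free energy (harmonic, 1 atm) at ωB97M-V/def2-TZVP//B3LYP-D3(BJ)/def2-SVP in the gas phase. Treating the low modes differently leads to a 32.8 kcal/mol barrier above the separated molecules, in free energy (low modes after Grimme, 1 atm) at ωB97M-V/def2-TZVP//B3LYP-D3(BJ)/def2-SVP in the gas phase. A change of standard state leads to a 30.8 kcal/mol barrier above the separated molecules, in free energy (harmonic, 1 M) at ωB97M-V/def2-TZVP//B3LYP-D3(BJ)/def2-SVP in the gas phase. The last variant is a 30.9 kcal/mol barrier above the separated molecules, in free energy (low modes after Grimme, 1 M) at ωB97M-V/def2-TZVP//B3LYP-D3(BJ)/def2-SVP in the gas phase.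

What happens on the same geometries with other methods? With the saddle point and the minima on both sides kept as optimised at B3LYP-D3(BJ)/def2-SVP, the barrier in electronic energy above the separated molecules in the gas phase comes to 16.5 kcal/mol at B3LYP-D3(BJ)/def2-SVP, 21.0 kcal/mol at B3LYP/6-31G(d), 19.0 kcal/mol at M06-2X/6-311+G(d,p), 19.3 kcal/mol at ωB97X-D/def2-SVP and 19.3 kcal/mol at ωB97M-V/def2-TZVP. Taken one at a time, going from B3LYP-D3(BJ)/def2-SVP to B3LYP/6-31G(d)//B3LYP-D3(BJ)/def2-SVP, in electronic energy in the gas phase, raises the barrier, counted from the separated molecules, by 4.5 kcal/mol. Next, going from B3LYP-D3(BJ)/def2-SVP to M06-2X/6-311+G(d,p)//B3LYP-D3(BJ)/def2-SVP, in electronic energy in the gas phase, raises the barrier, counted from the separated molecules, by 2.5 kcal/mol. Finally, going from B3LYP-D3(BJ)/def2-SVP to ωB97X-D/def2-SVP//B3LYP-D3(BJ)/def2-SVP, in electronic energy in the gas phase, raises the barrier, counted from the separated molecules, by 2.8 kcal/mol.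

What does a surrounding continuum do? The barrier, counted from the separated molecules, rises by 1.3 kcal/mol on the way from the gas phase into a conductor-like polarizable continuum model of acetonitrile, at B3LYP-D3(BJ)/def2-SVP, in electronic energy. With the second model of that solvent, the barrier, counted from the separated molecules, moves by 0.7 kcal/mol on the way from the gas phase into the SMD (solvation model based on density) continuum model of acetonitrile, at B3LYP-D3(BJ)/def2-SVP, in electronic energy: the two values count as about the same. For the other solvent, the barrier, counted from the separated molecules, moves by 0.7 kcal/mol on the way from the gas phase into a conductor-like polarizable continuum model of toluene, at B3LYP-D3(BJ)/def2-SVP, in electronic energy: the two values count as about the same. Its second model gives a further case: the barrier, counted from the separated molecules, moves by 0.5 kcal/mol on the way from the gas phase into the SMD (solvation model based on density) continuum model of toluene, at B3LYP-D3(BJ)/def2-SVP, in electronic energy: the two values count as about the same.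

Where does the step lead? The path shows a reaction energy of -51.8 kcal/mol between the minima at the two ends of the path, in electronic energy at ωB97M-V/def2-TZVP//B3LYP-D3(BJ)/def2-SVP in the gas phase. It also shows a reaction energy of -48.0 kcal/mol between the minima at the two ends of the path, in electronic energy at B3LYP-D3(BJ)/def2-SVP in the gas phase. The two sides have a reaction energy of -55.3 kcal/mol between the separate, relaxed molecules of the two sides, in electronic energy at ωB97M-V/def2-TZVP//B3LYP-D3(BJ)/def2-SVP in the gas phase. The blind forecast of -45.0 kcal/mol for the reaction energy in electronic energy between the separate, relaxed molecules of the two sides at ωB97M-V/def2-TZVP//B3LYP-D3(BJ)/def2-SVP in the gas phase was 10.3 kcal/mol too high.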